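`C[C:6](Cl)=[C:5]=O.FC(F)(F)C=[C:8]=[O:2]`

C6-C8 and C5-O2 are the two bonds to be made in `C[C:6](Cl)=[C:5]=O.FC(F)(F)C=[C:8]=[O:2]>>C[C@@:6]1(Cl)[C:5](=O)[O:2]/[C:8]1=C\C(F)(F)F`. The step drawn here, read from left to right, is a [2+2] cycloaddition of two ketenes to a 4-alkylidene beta-lactone (the diketene type).

Which molecule brings which atoms? The left-hand ketene, `C[C:6](Cl)=[C:5]=O`, brings C6 and C5. C6 is doubly bonded to C5, and C5 is doubly bonded to an oxygen atom that carries no label. C6 also bears a methyl group and a chlorine atom, so this end of the ketene has no hydrogen on it.

And the partner? The right-hand ketene, `FC(F)(F)C=[C:8]=[O:2]`, brings C8 and O2. C8 is doubly bonded to O2 and doubly bonded to an unlabelled carbon, and that carbon bears one hydrogen and the trifluoromethyl group.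

Which positions of the two ketenes are joined? In the left-hand molecule the reacting atoms are the substituted end, C6, and the middle carbon, C5. In the right-hand molecule they are the middle carbon, C8, and the terminal oxygen, O2. C6-C8 forms as a new carbon-carbon bond, and C5-O2 forms as a new carbon-oxygen bond.

What becomes of the bonds already present? In the drawn step, none breaks. C6-C5 drops to a single bond, and C8-O2 drops to a single bond. The double bond from C5 to its unlabelled oxygen stands on both sides of the arrow, as does the double bond from C8 to its unlabelled carbon.

What is new in the product, `C[C@@:6]1(Cl)[C:5](=O)[O:2]/[C:8]1=C\C(F)(F)F`? It has a four-membered ring of C6, C5, O2 and C8. C6 is now a stereocentre, drawn with one configuration, and it bears the methyl group and the chlorine atom beside its two ring bonds. C5 is now the carbonyl carbon of the lactone, O2 is the ring oxygen, and C8 bears the alkylidene double bond outside the ring.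

Both barriers count from the separated molecules, at B3LYP-D3(BJ)/def2-SVP, with geometries and harmonic frequencies of that level, as ideal gases at 298.15 K and 1 atm each; in this class two molecules meet at the saddle point. A Gibbs free energy of activation adds to the electronic barrier the changes in zero-point energy, thermal enthalpy and, times minus the temperature, entropy. 12.5 kcal/mol in electronic energy, 26.1 kcal/mol in free energy: a correction of +13.6 kcal/mol. The entropy term alone comes to +13.2 kcal/mol: at the saddle point two molecules move as one unit, and free motion has turned into vibration. 272 reactions counted for the class: a median correction of +14.0 kcal/mol, four in five between +13.1 kcal/mol and +14.9 kcal/mol; here it lies inside that range. For a further reaction of the class: its electronic barrier plus 14.0 kcal/mol, margin 0.9 kcal/mol: enough in at least four of five counted reactions. Here: 12.5 kcal/mol plus 14.0 kcal/mol makes 26.5 kcal/mol, against 26.1 kcal/mol computed: 0.4 kcal/mol apart, inside the margin.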